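Notes on `O=[C:8]1[CH2:1][C@@H:7](Br)[CH2:5]1>>O=[C:8]=[CH2:1].Br[CH:7]=[CH2:5]`: the reactant is a four-membered carbon ring with the carbonyl oxygen on C8 and bromine plus one hydrogen on C7; C1 and C5 are the methylene groups between them, each bonded to both C8 and C7. As drawn, from left to right, this step is a [2+2] cycloreversion of a cyclobutanone to a ketene and an alkene. Two ring bonds break, C1-C7 and C5-C8, opposite each other in the ring. C1-C8 rises to a double bond, which gives the ketene `[CH2:1]=[C:8]=O`, with oxygen on C8 and C1 now a terminal methylene. C7-C5 rises to a double bond, which gives bromoethene `[CH2:5]=[CH:7]Br`, with bromine and one hydrogen on C7 and a methylene end at C5. Electronic energies in the gas phase, barriers from the reactant at its lowest located minimum; both levels on geometries from B3LYP-D3(BJ)/def2-SVP. From B3LYP/def2-SVP to B3LYP-D3(BJ)/def2-SVP this step's barrier goes from 54.4 kcal/mol to 53.8 kcal/mol: by -0.6 kcal/mol. Eight of ten of the 44 steps of its class computed alike show a move between -1.3 kcal/mol and -0.3 kcal/mol, with a median of -0.8 kcal/mol: this step lies inside that span. The barrier at B3LYP/def2-SVP with the class's median added came within 0.5 kcal/mol of the barrier at B3LYP-D3(BJ)/def2-SVP in eight of ten or more of these steps: allow for as much on a next step of the class. On this step itself the barrier at B3LYP/def2-SVP lies 0.6 kcal/mol from the one at B3LYP-D3(BJ)/def2-SVP; the median added brings it to 53.6 kcal/mol, 0.2 kcal/mol away: within the allowance. This step belongs to the 44 steps counted.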